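`C=CC[N+:4](=[CH2:9])[O-:1].OC[C:2]#[CH:8]`

How far along its path does the saddle point of this step lie, and where does that place the step among others of its class?

The ring of five reacting atoms at the saddle point runs O1, N4, C9, C8, C2 and back to O1, and the two partners of `C=CC[N+:4](=[CH2:9])[O-:1].OC[C:2]#[CH:8]>>C=CC[N:4]1[CH2:9][CH:8]=[C:2](CO)[O:1]1` assemble it. The step drawn here, read from left to right, is a 1,3-dipolar cycloaddition of a nitrone to an alkyne.

The nitrone `C=CC[N+:4](=[CH2:9])[O-:1]` contributes three of those atoms in a row. O1 is the oxygen with the formal negative charge, N4 is the nitrogen with the formal positive charge, and C9 is a methylene end joined to N4 by a double bond. N4 also bears an allyl group, whose carbon-carbon double bond is drawn the same on both sides of the reaction and lies outside the reacting atoms.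

The alkyne `[CH:8]#[C:2]CO` contributes the other two atoms, the carbons of its triple bond. C8 is the terminal carbon and carries one hydrogen. C2 is the inner carbon and carries the hydroxymethyl group, whose oxygen also lies outside the reacting atoms.

Two bonds form between the partners. C9-C8 joins the methylene end of the nitrone to the terminal alkyne carbon, and O1-C2 joins the nitrone oxygen to the inner alkyne carbon. Within the partners, C9-N4 drops to a single bond. C8-C2 is drawn as a triple bond in the alkyne and as a double bond in the product. N4-O1 is drawn as a single bond on both sides.

The product `C=CC[N:4]1[CH2:9][CH:8]=[C:2](CO)[O:1]1` is a neutral molecule with a five-membered ring of N4, C9, C8, C2 and O1, and both formal charges are gone. In that ring, C9 is a methylene group between N4 and C8. C8 carries its one hydrogen and is double-bonded to C2. C2 carries the hydroxymethyl group and is bonded to O1. N4 keeps its allyl group and is bonded to both O1 and C9.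

Counted from the complex of the two partners, the energies are electronic, at B3LYP-D3(BJ)/def2-SVP in the gas phase; how far a bond has come is measured by the share made of its change in Wiberg bond order from end to end of the path. The barrier comes to 15.0 kcal/mol, the reaction energy to -39.2 kcal/mol. At the saddle point C9-C8 measures 2.07 Å (bond order 0.41) and O1-C2 measures 2.28 Å (bond order 0.26). The 223 steps of its class, computed alike, have a median of 31% for how far the two forming bonds have come at the saddle point, and eight of ten lie between 28% and 33%; here it is 32% on the mean: this step lies at the upper edge of that span, within a point of its end. Of these steps the half with a reaction energy of -43.3 kcal/mol or under has its saddle points at a median of 29%, the other half at 32%: in this class the bonds have come less far at the saddle points of the more downhill steps; this step is of the less downhill half. Its class beside two others computed alike, in the order of their median reaction energies; each gives that median and the median of how far the bonds have come at the saddle points: this step's own class, 223 steps: -43.3 kcal/mol, 31%; 53 steps of the kind a [2+2] cycloaddition of a ketene with an alkene to a cyclobutanone: -28.4 kcal/mol, 41%; 71 steps of the kind a 1,3-dipolar cycloaddition of nitrous oxide to an alkene: +0.9 kcal/mol, 42%. In this step's class the bonds have come within 3 points of the class's median in eight of ten or more of the steps: so much to allow for on a next step of the class; less far the more downhill that next step is. At the more reliable ωB97M-V/def2-TZVP the median reaction energy for the 1,3-dipolar cycloaddition of nitrous oxide to an alkene would be about -5 kcal/mol in place of +0.9 kcal/mol, so over half of the steps counted for it are downhill, not uphill.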